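`F/[CH:6]=[CH:3]\[CH:2]=[CH:4]/[CH:8]=[CH2:9]>>F[C@@H:6]1[CH2:9][CH:8]=[CH:4][CH:2]=[CH:3]1`

`Cl/[CH:6]=[CH:3]\[CH:2]=[CH:4]/[CH:8]=[CH2:9]>>Cl[C@@H:6]1[CH2:9][CH:8]=[CH:4][CH:2]=[CH:3]1`

As drawn, from left to right, either reaction is a 6 pi electrocyclic ring closure.

Both reactions start from the same open chain of six carbons, which runs C9, C8, C4, C2, C3, C6 with three double bonds alternating with single bonds. One new bond forms, C9-C6, joining the two chain ends, so a six-membered ring closes, and no bond breaks outright. C9-C8 drops to a single bond, C4-C2 drops to a single bond and C3-C6 drops to a single bond; C8-C4 rises to a double bond and C2-C3 rises to a double bond. The one thing changed is the halogen on C6: fluorine in the fluoro member, chlorine in the chloro member. It sits directly on a reacting atom, the carbon that takes on the new bond; the other chain end, C9, is a bare methylene end. The products are the matching halogenated cyclohexadienes, with C6 now a ring carbon holding its halogen and one hydrogen, right beside the ring methylene C9.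

The numbers compared are electronic energies at B3LYP-D3(BJ)/def2-SVP; the energies in both media rest on the geometries optimised in the gas phase; gaps of 1.0 kcal/mol or less are left uncalled; the zero of both barriers is the reactant at its lowest located minimum.

In the gas phase the barrier is 31.3 kcal/mol for the fluoro member and 34.8 kcal/mol for the chloro member; the fluoro member's is the lower by 3.5 kcal/mol.

The fluoro member comes to a barrier of 31.5 kcal/mol in a conductor-like polarizable continuum model of toluene, the chloro member to one of 34.9 kcal/mol, a gap of 3.4 kcal/mol with the fluoro member as the lower.

The fluoro member's barrier moves by +0.2 kcal/mol from the gas phase to the conductor-like model of toluene, the chloro member's by +0.1 kcal/mol; taken as the chloro member's barrier less the fluoro member's, the gap is +3.5 kcal/mol in the gas phase and +3.4 kcal/mol in the conductor-like model of toluene, a move of 0.1 kcal/mol.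

Taking the counted pairs of the class together, 108 pairs of 88 reactions, the same change of medium moves a barrier by 0.1 kcal/mol in the median and a pair's gap by 0.1 kcal/mol, sizes without sign; eight of ten gaps move by 0.3 kcal/mol or less; the order that is called in the gas phase, in 74 pairs, stands in the conductor-like model of toluene in 70, is turned round in none and is too close to call in 4; the count holds this pair too.

For a further pair of this class, what the gap is in the gas phase serves as the estimate in the conductor-like model of toluene, and 0.3 kcal/mol is what eight of ten keep within; a single barrier moves no further here than a gap: 0.1 kcal/mol in the median against 0.1 kcal/mol; none of these numbers says how accurate the continuum model is.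

The gap of this pair moves by 0.1 kcal/mol, which lies within the 0.3 kcal/mol of eight in ten; the order of the two holds, with the fluoro member the lower in the gas phase as in the conductor-like model of toluene.

How often such an estimate holds was counted on some computed cases of the class; for further cases it may hold less often.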